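Student: How does this open chain close to a four-membered ring, and how high is the climb along the way?

Tutor: Let us read the drawing of the reactant `N[C:6](N)=[N:5]/[C:7](N)=[CH:8]/N` and note what sits where. C6 carries two amino groups and is doubly bonded to N5. N5 is singly bonded to C7, which bears one amino group. C7 is doubly bonded to C8, and C8 holds one amino group and one hydrogen. So the reacting atoms make a chain of four, with C6 and C8 as its ends. In the product `N[C:6]1(N)[N:5]=[C:7](N)[CH:8]1N` these ends are joined, and the ring has four atoms.

Now the bonds. C6-C8 forms. C7-C8 drops to a single bond. C7-N5 rises to a double bond. C6-N5 drops to a single bond. The transition state is itself a ring of the four reacting atoms.

What would one expect from the drawing alone? A forecaster who saw only the structures reasoned that a closure of this kind should be intrinsically hard. It thought that one carbon end would pull electron density and the other would push it, and that this polar help should bring the barrier down somewhat. The forecaster reasoned that the ring would lie above the open chain in energy. It expected that the new bond would have to be almost made at the top, so the transition state should come late. The forecaster pictured no intermediate, and it expected bond making and rehybridization to go in a single stage.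

Now we walk the path, from the open chain toward the ring. Two conventions are needed for this. For the energies: unless something else is named, an energy here is an electronic energy at B3LYP-D3(BJ)/def2-SVP in the gas phase, and a barrier is counted from the minimum at the reactant end of the path. For the bonds: the bond orders are of Wiberg's kind, in the IAO basis and the charges are IAO charges.

Keep your eye on the two carbon ends and the gap between them. On the way up, 25% into the stretch of the path in which the bonds change, the electronic energy at B3LYP-D3(BJ)/def2-SVP in the gas phase stands at 35.9 kcal/mol above the minimum at the reactant end of the path; C6-C8 is 2.29 Å long (bond order 0.25).

Where is the top? The calculation finds that the transition state lies at 37% of the stretch of the path in which the bonds change. The climb comes out as a 37.9 kcal/mol barrier in electronic energy above the minimum at the reactant end of the path at B3LYP-D3(BJ)/def2-SVP in the gas phase. A second functional on the same geometries gives a 37.8 kcal/mol barrier in electronic energy above the minimum at the reactant end of the path at ωB97M-V/def2-TZVP//B3LYP-D3(BJ)/def2-SVP in the gas phase. On the height: the blind forecast of 33.0 kcal/mol for the barrier in electronic energy above the minimum at the reactant end of the path at B3LYP-D3(BJ)/def2-SVP in the gas phase came out 4.9 kcal/mol too low. On the place of the top: the blind forecast that the transition state would be late does not hold: judged by how far the bond changes have come, the transition state is central.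

Beyond the top, look at the same pair of atoms again, at the ring end of the stretch. There, 99% into the stretch of the path in which the bonds change, the electronic energy at B3LYP-D3(BJ)/def2-SVP in the gas phase stands at 22.3 kcal/mol above the minimum at the reactant end of the path; C6-C8 is 1.67 Å long (bond order 0.83).

And does anything interrupt the walk between the two ends? On the form of the path: the blind forecast that the path would run in one stage holds: the path runs in one stage.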